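The forecaster saw only the structures and the bonds that change, and no number of the calculation. The reaction as drawn is `C[C@@H:5](c1ncco1)[OH:8].C/[CH:2]=[N:7]/C>>C[C:5](c1ncco1)=[O:8].C[CH2:2][NH:7]C`.

As drawn, from left to right, this step is an uncatalysed transfer of two hydrogens from an alcohol to an imine.

Partner A is `C[C@H:5]([OH:8])c1ncco1`, which bears C5, H8, O8 and H5, and partner B is `C/[CH:2]=[N:7]/C`, which bears C2 and N7. On partner A, C5 carries H5, a methyl group, an oxazole ring and O8, which in turn carries H8. On partner B, C2 is double-bonded to N7, and each of these two atoms carries a methyl group. H5-C5 and O8-H8 break, while H5-C2 and H8-N7 form. C5-O8 rises to a double bond, and C2-N7 drops to a single bond.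

What might a reader of these structures alone foresee? The forecaster pictured H5 moving as a hydride-like atom from C5 to C2, with H8 moving as a proton from O8 to N7. It reasoned that the oxazole ring would help H5 leave C5 and would lower the barrier somewhat. The forecaster reasoned that an uncatalysed transfer between two carbons would demand a tight approach and heavy reorganisation, and it expected a barrier to match. It reasoned that the ketone conjugated to the ring should roughly balance the loss of the carbon-nitrogen double bond, and it concluded that the transition state should be central. It expected H5 to sit roughly equidistant between C5 and C2, with H5-C5 slightly shorter than H5-C2.

How many stages does the path have? In the calculation, the path runs in one stage.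

Where does H5 stand at the transition state? At C5 the calculation starts from H5-C5 at 1.11 Å at the reactant end of the path and arrives at H5-C5 at 1.27 Å at the transition state. The forecast of 1.35 Å for H5-C5 was 0.08 Å too long, which counts as a hit.

At C2 the end point is H5-C2 at 1.12 Å at the product end of the path, and the optimised structure has H5-C2 at 1.54 Å at the transition state. The forecast of 1.40 Å for H5-C2 was 0.14 Å too short.

And the second hydrogen? For H8 the saddle point has O8-H8 at 1.37 Å and H8-N7 at 1.14 Å. The ends of the path have O8-H8 at 0.99 Å at the reactant end of the path and H8-N7 at 1.02 Å at the product end of the path.

In what comes next, charges are IAO charges and bond orders are Wiberg bond orders in the IAO basis, at B3LYP-D3(BJ)/def2-SVP. How far has each bond come? The bond order of H8-N7 at the transition state, 0.60, is larger than that of H5-C2, 0.32, and the bond order of O8-H8 at the transition state, 0.29, is smaller than that of H5-C5, 0.58. Between the heavy atoms there is C5-O8 with a bond order of 1.27 at the transition state and C2-N7 with a bond order of 1.42. H5-C2 has covered 34% of the way to its product bond order, and H5-C5 has covered 37% of the way to its product bond order. H8-N7 has covered 62% of the way to its product bond order, and O8-H8 has covered 63% of the way to its product bond order. On average the four forming and breaking bonds stand at 49% of their change in bond order. On the look of the saddle point: the blind forecast that the transition state would be central holds: this is a central transition state.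

What passes between the partners? Partner B has given up 0.06 e of charge at the transition state, and partner A has taken up 0.06 e of charge at the transition state.

What does all this cost? Energies are given in electronic energy at ωB97M-V/def2-TZVP//B3LYP-D3(BJ)/def2-SVP in the gas phase, unless something else is named, and a barrier is counted from the separated molecules. Between the two sides lies a -4.3 kcal/mol reaction energy in electronic energy between the separate, relaxed molecules of the two sides at ωB97M-V/def2-TZVP//B3LYP-D3(BJ)/def2-SVP in the gas phase.

The next item is the distortion of each partner. The electronic distortion energy of partner A at B3LYP-D3(BJ)/def2-SVP in the gas phase, 64.3 kcal/mol, is larger than that of partner B, 9.9 kcal/mol. Against this stands an electronic interaction energy of -55.7 kcal/mol between the two distorted partners at the transition state at B3LYP-D3(BJ)/def2-SVP in the gas phase.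

A first figure for the climb is an 18.4 kcal/mol barrier in electronic energy above the separated molecules at B3LYP-D3(BJ)/def2-SVP in the gas phase. The second figure is a 29.2 kcal/mol barrier in electronic energy above the separated molecules at ωB97M-V/def2-TZVP//B3LYP-D3(BJ)/def2-SVP in the gas phase. The blind forecast of 37.0 kcal/mol for the barrier in electronic energy above the separated molecules at ωB97M-V/def2-TZVP//B3LYP-D3(BJ)/def2-SVP in the gas phase was 7.8 kcal/mol too high.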